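In `[CH:1]#[CH:2].COC(=O)c1ccc([S:9][OH:4])cc1>>COC(=O)c1ccc([S@:9]([CH:2]=[CH2:1])=[O:4])cc1`, C1-H4 and C2-S9 have to form, and O4-H4 has to break. The step drawn here, read from left to right, is a syn addition of a sulfenic acid to an alkyne over five centres, giving the vinyl sulfoxide. The alkyne is acetylene itself: C1 and C2 are joined by a triple bond, and each carries one hydrogen and no other substituent. The second molecule has a sulfur, S9, that bears a hydroxyl group through O4, with H4 on that oxygen. S9 is also attached directly to a benzene ring, and the ring carries a methyl ester at the position para to S9. H4 passes from O4 to C1, which ends up as a methylene end with two hydrogens. C2 ends up with one hydrogen and S9 as its neighbours, and C1-C2 is a double bond in the product. S9 there has three partners, C2, O4 and the ring carbon, with O4 drawn doubly bonded to it as the sulfoxide oxygen and a defined configuration drawn at S9. Every barrier is taken from the separated molecules; the structures are the gas-phase ones throughout, and a solvent model is laid on them in single-point calculations; the barriers told here are electronic energies, all at B3LYP-D3(BJ)/def2-SVP. This step has a barrier of 8.6 kcal/mol in the gas phase and one of 10.7 kcal/mol in a conductor-like polarizable continuum model of toluene; the shift with the change of medium is +2.1 kcal/mol. Across the 338 steps counted in this class, the median shift of the barrier is +1.8 kcal/mol; eight of ten lie between +1.4 kcal/mol and +2.1 kcal/mol; this step, itself counted, lies at the upper edge of that span. When a further step of the class is taken up, the barrier in the gas phase plus 1.8 kcal/mol serves as the estimate of the one in the conductor-like model of toluene; that estimate has a margin of 0.4 kcal/mol, the farthest that the span runs from its median; no error of a continuum model is in that margin, only the spread of the shift. Carried out on this step, the rule gives 8.6 kcal/mol plus 1.8 kcal/mol, that is 10.4 kcal/mol; computed in the conductor-like model of toluene, the barrier is 10.7 kcal/mol; the two lie 0.3 kcal/mol apart, inside the margin; without the 1.8 kcal/mol of the rule the gap is 2.1 kcal/mol.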